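`[H]/[N:8]=[C:1](/C)C=C.[H]/N=[C:9](\C)[NH2:4]`

Notes to self on this one. C1 is an imine carbon: it carries a methyl group and a vinyl group, and its double bond goes to N8, which bears one hydrogen. C9 in the other partner carries a methyl group too, has a double bond to a nitrogen bearing one hydrogen, and holds the amino nitrogen N4 by a single bond.

The reaction as drawn: `[H]/[N:8]=[C:1](/C)C=C.[H]/N=[C:9](\C)[NH2:4]>>[H]/N=[C:9](\C)[C:1](C)(C=C)[NH:8][NH2:4]`.

Reading the labels across the arrow, C9-C1 forms, N4-N8 forms and C9-N4 breaks. C1-N8 drops to a single bond. So N4 moves from C9 to N8, and C9 lands on C1. On the right, C1 is a quaternary carbon bearing methyl, vinyl, N8 and C9, and N4 is the terminal amino group of a chain through N8. C9 keeps its methyl group and its double bond to nitrogen. At the transition state the reacting atoms form a ring of four atoms: C1, N8, N4 and C9.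

The forecaster reasoned that nothing in the partners would make this exchange easy. It reasoned that C1 and C9 would both be electrophilic ends of their double bonds, and that the new carbon-carbon bond would join two centres of like polarity. It thought that a nucleophilic N4 would be forced onto an electron-rich N8. It judged that a strong carbon-nitrogen bond would be traded for a weak nitrogen-nitrogen bond. The forecaster concluded that a four-centre transfer would have no orbital pathway free of a strongly antibonding contact, and that the barrier should pay for that contact. It reasoned that the step should be clearly uphill, so the transition state should resemble the product and lie late. The forecaster expected N4-N8 to form before C9-N4 breaks. It inferred that this lag would make the path run in two stages through a single transition state.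

Now the path, from the reactant end. Ground rules for these notes: the level is B3LYP-D3(BJ)/def2-SVP in the gas phase and the energies are given in electronic energy, unless something else is named; a barrier is counted from the complex of the two partners. The bond orders are of Wiberg's kind, in the IAO basis. Three labels to watch from here on: C9-C1, N4-N8 and C9-N4, each with a length and a bond order.

Where does the transition state lie? The transition state comes at 31% of the stretch of the path in which the bonds change. There, look at what C9 still holds and what N4 has reached: at 31% of the stretch of the path in which the bonds change the electronic energy at B3LYP-D3(BJ)/def2-SVP in the gas phase is 87.4 kcal/mol above the complex of the two partners, with C9-C1 at 2.38 Å (bond order 0.19), N4-N8 at 1.58 Å (0.80), C9-N4 at 1.50 Å (0.87). The blind forecast that the transition state would be late does not hold: judged by how far the bond changes have come, the transition state is central.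

How high is the saddle point for the step as a whole? The calculation gives an 87.4 kcal/mol barrier in electronic energy above the complex of the two partners at B3LYP-D3(BJ)/def2-SVP in the gas phase. Beside it stands a 92.6 kcal/mol barrier in electronic energy above the complex of the two partners at ωB97M-V/def2-TZVP//B3LYP-D3(BJ)/def2-SVP in the gas phase. On the height of the barrier, the blind forecast of 58.0 kcal/mol for the barrier in electronic energy above the complex of the two partners at B3LYP-D3(BJ)/def2-SVP in the gas phase was 29.4 kcal/mol too low.

Do the bonds change together or one after the other? Turning to the sequence of the changes, the blind forecast that N4-N8 would change before C9-N4 along the path holds: along the path N4-N8 changes before C9-N4. Along the path N4-N8 changes before C9-C1. At the saddle point itself, at the transition state, C9-C1 is less advanced than N4-N8, and at the transition state, C9-N4 is less advanced than N4-N8. How do the three bonds spread over the stretch? N4-N8 reaches half of its change at 23% of the stretch of the path in which the bonds change. C9-C1 reaches half of its change at 56% of that stretch. C9-N4 reaches half of its change at 70% of that stretch. As for the shape of the path, the blind forecast that the path would run in two stages holds: the path runs in two stages through a single transition state, with no minimum between them.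

Has C9 swapped N4 for C1 by the close of the stretch? Here are the same three bonds again: at 99% of the stretch of the path in which the bonds change the electronic energy at B3LYP-D3(BJ)/def2-SVP in the gas phase is 49.7 kcal/mol above the complex of the two partners, with C9-C1 at 1.64 Å (bond order 0.89), N4-N8 at 1.41 Å (1.03), C9-N4 at 2.11 Å (0.13).

The point at 99% of that stretch is not the path's end: its energy stands 22.0 kcal/mol above the minimum at the product end of the path. The whole step comes with a 27.7 kcal/mol reaction energy in electronic energy between the minima at the two ends of the path at B3LYP-D3(BJ)/def2-SVP in the gas phase.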